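Exam question: for the allyl shift `C[N+:8]([B-:2](F)(F)[CH2:5][C:3](c1ccncc1)=[CH2:1])=[CH2:7]>>C[N:8]([B:2](F)F)[CH2:7][CH2:1][C:3](c1ccncc1)=[CH2:5]`, what barrier does the path over the chair have, what barrier does the path over the boat have, and in what do the two transition states differ?

Start with the reactant `C[N+:8]([B-:2](F)(F)[CH2:5][C:3](c1ccncc1)=[CH2:1])=[CH2:7]`. N8 bears a methyl group and a formal positive charge, and a double bond joins it to the methylene end C7. Next to N8 stands B2, with two fluorines and a formal negative charge. B2 also holds the methylene group C5, and C5 is bonded to C3. C3 bears the pyridine ring and a double bond to the methylene end C1. Read along the drawn chain, the atoms run C1, C3, C5, B2, N8, C7, and both ends of this chain are methylene carbons held by double bonds. A bond between those two ends closes a ring of six atoms.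

C1-C7 forms and C5-B2 breaks. C3-C5 rises to a double bond, while C1-C3 drops to a single bond and N8-C7 drops to a single bond. The result is `[CH2:5]=[C:3]([CH2:1][CH2:7][N:8](C)[B:2](F)F)c1ccncc1`, in which the pyridine ring stands on C3 and C5 is now the methylene end.

Both paths make and break these very bonds, and they start and end in the same structures. The fork lies in the name alone: one path goes over the chair, the other over the boat. At each saddle point the six atoms of the ring lie roughly as in that form of cyclohexane. How long are C1-C7 and C5-B2 at each saddle point? How far has each path come there? How high is each barrier, and what goes with the barrier in this pair?

One convention serves the question of progress: by bond order is meant the Wiberg bond order in the IAO basis, at B3LYP-D3(BJ)/def2-SVP. Over the chair, the optimised structure has 2.10 Å for C1-C7 and 1.77 Å for C5-B2 at the transition state of the allyl shift over the chair path. At the transition state of the allyl shift over the chair path, C1-C7 is further along than C5-B2, and the transition state of the allyl shift over the chair path is early. Over the boat, the calculation arrives at 2.10 Å for C1-C7 and 1.87 Å for C5-B2 at the transition state of the allyl shift over the boat path. The transition state of the allyl shift over the boat path is central.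

How high are the two barriers? Unless something else is named, barriers are counted from the reactant at its lowest located minimum and given in electronic energy, in the gas phase, at ωB97M-V/def2-TZVP//B3LYP-D3(BJ)/def2-SVP. Going from the allyl shift over the chair path to the allyl shift over the boat path raises the barrier in electronic energy above the reactant at its lowest located minimum at ωB97M-V/def2-TZVP//B3LYP-D3(BJ)/def2-SVP in the gas phase by 8.7 kcal/mol, from 8.8 kcal/mol to 17.5 kcal/mol. The allyl shift over the chair path is favoured over the allyl shift over the boat path, of the paths computed. The calculation also has a second pair of barriers: the barrier in electronic energy above the reactant at its lowest located minimum at B3LYP-D3(BJ)/def2-SVP in the gas phase on the allyl shift over the chair path, 4.4 kcal/mol, is lower than that on the allyl shift over the boat path, 13.1 kcal/mol. The two paths share one product, and the reaction energy in electronic energy between the reactant and the product, each at its lowest located minimum at ωB97M-V/def2-TZVP//B3LYP-D3(BJ)/def2-SVP in the gas phase on the allyl shift over the chair path, -23.9 kcal/mol, and that on the allyl shift over the boat path, -23.9 kcal/mol, are about the same.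

How far have the bonds come at the two saddle points? In the calculation, the mean share of their change in bond order that the two forming and breaking bonds have made at the transition state of the allyl shift over the boat path, 41%, is larger than that at the transition state of the allyl shift over the chair path, 33%. The synchronicity is the next quantity: the synchronicity at the transition state of the allyl shift over the boat path, 0.89, is larger than that at the transition state of the allyl shift over the chair path, 0.73.

What of the distances? For the forming bond, C1-C7 at the transition state of the allyl shift over the chair path, 2.10 Å, and that bond at the transition state of the allyl shift over the boat path, 2.10 Å, are about the same. For the breaking bond, C5-B2 at the transition state of the allyl shift over the boat path, 1.87 Å, is longer than that bond at the transition state of the allyl shift over the chair path, 1.77 Å. Does the C5-B2 distance at the transition state go along with the barrier here?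

In this pair the lower barrier in electronic energy above the reactant at its lowest located minimum at ωB97M-V/def2-TZVP//B3LYP-D3(BJ)/def2-SVP in the gas phase goes with the shorter C5-B2 distance at the transition state.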